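The bonds that have to be made and broken are read off the labelled reaction `[OH+]=[C:6]([CH:5]=[CH2:9])[C:8](c1ccoc1)=[CH2:4]>>O[C:6]1=[C:8](c2ccoc2)[CH2:4][CH2:9][CH+:5]1`. As drawn, from left to right, this step is a Nazarov cyclisation. One bond is made, C9-C4, and nothing breaks outright: C9-C5 drops to a single bond, and C8-C4 drops to a single bond. The reactant is a cation built on a chain of five carbons, C9, C5, C6, C8 and C4, with C6 at its centre. C6 carries the oxygen, which is drawn doubly bonded to it, bears one hydrogen and holds the formal positive charge. On one side of C6 stands C5, a carbon with one hydrogen, double-bonded to the terminal methylene C9. On the other side stands C8, double-bonded to the terminal methylene C4; in place of a hydrogen, C8 carries a furan ring, joined through a ring carbon that has no bond to the ring oxygen. None of the furan ring's bonds is among those that change. The two atoms to be joined, C9 and C4, are unsubstituted methylene ends, each with two hydrogens. The product holds a new five-membered ring, built from the whole carbon chain. In it C9 and C4 are adjacent ring methylenes, the oxygen is a neutral hydroxyl group on C6, a ring double bond joins C6 to C8, which keeps the furan ring, and the formal positive charge stands on C5, which keeps its one hydrogen. On geometries from B3LYP-D3(BJ)/def2-SVP throughout: electronic energies in the gas phase, with barriers from the reactant at its lowest located minimum. At B3LYP-D3(BJ)/def2-SVP this step's barrier is 14.6 kcal/mol, at ωB97M-V/def2-TZVP 16.2 kcal/mol: a move by +1.6 kcal/mol. The class's own record, 33 steps computed alike: a median move of -1.4 kcal/mol, eight of ten from -4.8 kcal/mol to -0.6 kcal/mol: this step lies over the upper end of that span. A next step of this class computed alike: its barrier at B3LYP-D3(BJ)/def2-SVP plus the class's median, give or take 3.4 kcal/mol, is what to expect at ωB97M-V/def2-TZVP: it held in eight of ten or more of these steps. For this step too the sum came within the allowance: 13.2 kcal/mol, 3.0 kcal/mol from its barrier at ωB97M-V/def2-TZVP.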